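Reading `COC(=O)[C@@H]1[C@@H]([N+](=O)[O-])[C@H:3]2[CH:1]=[CH:8][C@@H:9]1[C:4](=O)[O:2]2>>O=[C:4]=[O:2].COC(=O)[C@@H]1[C@@H]([N+](=O)[O-])[CH:3]=[CH:1][CH:8]=[CH:9]1` as drawn, start with the two groups beside the reacting carbons. C3 carries one hydrogen and is joined to a ring carbon bearing the nitro group. C9 carries one hydrogen and is joined to a ring carbon bearing the methyl ester. Those two substituted carbons are bonded to each other and carry one hydrogen apiece, which gives one two-carbon link between C3 and C9. A second link runs through C1 and C8, which share the only carbon-carbon double bond of the reactant: C1 is joined to C3, and C8 to C9. The third link is the cyclic ester: C3 is joined to O2, O2 to C4, and C4, which carries the carbonyl oxygen, to C9. The reaction is one molecule coming apart into two. C9-C4 breaks and C3-O2 breaks, which frees C4 with its two oxygens as carbon dioxide, and O2-C4 rises to a double bond. The carbon ring left behind has six atoms. In that ring C9-C8 rises to a double bond, C1-C3 rises to a double bond, and C8-C1 drops to a single bond. A card (a summary in numbers, counted over reactions of one class) of this reaction's class rests on 34 reactions that we have computed ourselves; each is, as drawn, a retro-Diels-Alder loss of carbon dioxide from the bicyclic adduct of a 2-pyrone and an alkene; these reactions all start from the adduct of 2-pyrone and an (E)-1,2-disubstituted alkene. The setting: electronic energy, ωB97M-V/def2-TZVP//B3LYP-D3(BJ)/def2-SVP, the gas phase; a barrier is measured from the minimum at the reactant end of the path. 39.5 kcal/mol is the card's median barrier, and 38.1 kcal/mol to 40.4 kcal/mol holds eight of ten of its barriers. With each member left out in turn, the median of the others misses its barrier by 0.8 kcal/mol on the mean and comes within two kcal/mol for 94% of them. Without this reaction in the count the card's median, its estimate, is 39.4 kcal/mol. This reaction's barrier from the calculation itself is 39.6 kcal/mol. Of the card's barriers eight in ten fill a range, and this one lies inside it. The estimate is 0.2 kcal/mol too low; this miss is smaller than the card's mean error, 0.8 kcal/mol. At the saddle point, for C9-C4 the card's middle eight tenths run from 1.77 Å to 1.81 Å, the card's estimate is 1.79 Å, the calculated length 1.78 Å; for C3-O2 the card's middle eight tenths run from 2.15 Å to 2.21 Å, the card's estimate is 2.18 Å, the calculated length 2.17 Å.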